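Come to the board and read this step with me: `CC[c:6]1[n:1][n:3][cH:11][n:10][n:8]1.C[C:4]#[CH:9]>>CC[C@@:6]12[N:1]=[N:3][C@@H:11]([N:10]=[N:8]1)[CH:9]=[C:4]2C`. What struck the forecaster first, with only these structures in hand? The forecaster judged the six-membered ring to be short of electrons, and it reasoned that the alkyne would supply electrons to that ring. The step drawn here, read from left to right, is a Diels-Alder reaction of an azine with an alkyne. Partner A is `CC[c:6]1[n:1][n:3][cH:11][n:10][n:8]1`, which bears N1, N3, C6, N8, N10 and C11, and partner B is `[CH:9]#[C:4]C`, which bears C4 and C9. You can read the rest off the drawing. Partner A carries an ethyl group on C6 and a hydrogen on C11. Partner B carries a methyl group on C4 and a hydrogen on C9. Two bonds form, C6-C4 and C11-C9, and in the bicyclic product N1-N3 and N8-N10 each rise to a double bond, while C4-C9 drops from a triple to a double bond.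

How high should the climb be? The forecaster thought the methyl group on C4 would help slightly. It reasoned that the ethyl group on C6 would slightly retard the uptake of electrons. The forecaster judged partner A still fairly reactive. It judged partner B a weak partner for want of an activating group. From these two judgements the forecaster inferred its figure for the barrier.

Where should the two new bonds stand at the saddle point? The forecaster expected C11, with only its hydrogen, to be the ring carbon shorter of electrons. It expected C9, the end of the alkyne, to be the stronger donor site. The forecaster concluded that the C11-C9 contact should be the closer one. The C6-C4 pairing would set the ethyl-bearing carbon against the methyl-bearing carbon, and it should be electronically less favoured. And the look of the transition state? The forecaster reasoned that the alkyne would keep much of its triple-bond character and the ring its planarity. It expected an exothermic step, and it concluded that the saddle point would lie early.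

Now to the calculation. The level is ωB97M-V/def2-TZVP//B3LYP-D3(BJ)/def2-SVP in the gas phase, the energies are given in electronic energy and a barrier is counted from the complex of the two partners, unless something else is named. Which pair of orbitals stands nearer? The gap from the HOMO of partner A to the LUMO of partner B at B3LYP-D3(BJ)/def2-SVP, 7.8 eV, is larger than the gap from the HOMO of partner B to the LUMO of partner A at B3LYP-D3(BJ)/def2-SVP, 4.3 eV. What does it cost you to bend the partners into shape? The electronic distortion energy of partner A at B3LYP-D3(BJ)/def2-SVP in the gas phase, 18.4 kcal/mol, is larger than that of partner B, 12.1 kcal/mol. Against that distortion stands an electronic interaction energy of -15.7 kcal/mol between the two distorted partners at the transition state at B3LYP-D3(BJ)/def2-SVP in the gas phase. The climb itself comes out as a 24.0 kcal/mol barrier at ωB97M-V/def2-TZVP//B3LYP-D3(BJ)/def2-SVP in the gas phase, in electronic energy, above the complex of the two partners. The blind forecast of 23.0 kcal/mol for the barrier in electronic energy above the complex of the two partners at ωB97M-V/def2-TZVP//B3LYP-D3(BJ)/def2-SVP in the gas phase lies 1.0 kcal/mol under the calculated value and counts as a hit. The step as a whole brings a reaction energy of -33.8 kcal/mol at ωB97M-V/def2-TZVP//B3LYP-D3(BJ)/def2-SVP in the gas phase, in electronic energy, between the minima at the two ends of the path.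

Turn now to the two new bonds. The optimised structure has C6-C4 at 2.36 Å at the transition state. The forecast of 2.35 Å for C6-C4 is 0.01 Å shorter than the calculated value and counts as a hit. For the other contact, the same structure has C11-C9 at 2.06 Å. The forecast of 2.15 Å for C11-C9 is 0.09 Å longer than the calculated value and counts as a hit. The adduct has C6-C4 at 1.51 Å at the product end of the path and C11-C9 at 1.49 Å.

How far have the bonds come? By bond order is meant the Wiberg bond order in the IAO basis, by charge the IAO charge, at B3LYP-D3(BJ)/def2-SVP. At the saddle point you find a C6-C4 bond order of 0.25 at the transition state and a C11-C9 bond order of 0.38. The bond between the two alkyne carbons shows a C4-C9 bond order of 2.47. C6-C4 stands at 25% of its change in bond order, and C11-C9 stands at 36% of its change in bond order. On average the two forming bonds stand at 31% of their change in bond order. The blind forecast that the transition state would be early holds: the saddle point is early.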